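The groups at the reacting atoms can be read off the reaction as drawn, `Br[C:5](=[CH2:7])[CH:9]=[O:2].C1C[CH:3]=[CH:1]O1>>Br[C:5]1=[CH:9][O:2][C@H:3]2CCO[C@H:1]2[CH2:7]1`. The step drawn here, read from left to right, is a hetero-Diels-Alder reaction of a heterodiene with an alkene. In the heterodiene `[CH2:7]=[C:5](Br)[CH:9]=[O:2]`, a bromine atom sits on C5, the inner carbon that links the methylene end C7 to the aldehyde carbon C9, whose oxygen is O2. The alkene `[CH:3]1=[CH:1]OCC1` is a cyclic enol ether with a five-membered ring: the ring oxygen sits directly on C1, a ring methylene group sits on C3, and each of these two alkene carbons carries one hydrogen. The product side holds one molecule, `Br[C:5]1=[CH:9][O:2][C@H:3]2CCO[C@H:1]2[CH2:7]1`, in which a new six-membered ring shares C1-C3 with the five-membered ring of the alkene. Two bonds are new: C7-C1 forms between the methylene end and the alkene carbon that bears the ring oxygen, and O2-C3 forms between the aldehyde oxygen and the other alkene carbon. Gone are three double bonds: C7-C5 drops to a single bond, C9-O2 drops to a single bond, and C1-C3 drops to a single bond. C5-C9 rises to a double bond. Both C1 and C3 are drawn with a defined configuration in the product, and each bears one oxygen: the original ring oxygen on C1, O2 on C3. A single level serves throughout, B3LYP-D3(BJ)/def2-SVP in the gas phase, for geometries and harmonic frequencies too; the class is one in which two molecules become one; a reaction energy here is the product side's energy less the reactant side's, taken between the separate, relaxed molecules of the two sides. This step has an electronic reaction energy of -32.1 kcal/mol; with zero-point energy it stands at -26.9 kcal/mol: a correction of +5.2 kcal/mol. Every vibration keeps some energy even at absolute zero, its zero-point energy; where two molecules join, part of their translation and rotation turns into new vibrations, which add to the product side's zero-point energy. Over 22,029 computed steps of every class in which two molecules become one (up to 28 non-hydrogen atoms), the correction has a median of +4.5 kcal/mol, and four in five lie between +3.4 kcal/mol and +5.6 kcal/mol; for a similar step of a class not counted here: add 4.5 kcal/mol to its electronic reaction energy; margin 1.1 kcal/mol. That margin comes from the classes counted, most of them cycloadditions, and holds less often outside them. Within the class, over 174 counted steps, the correction has its median at +5.3 kcal/mol; +4.9 kcal/mol to +6.0 kcal/mol holds four of five; the step told here stands inside that range. For a further step of the class: add 5.3 kcal/mol to its electronic reaction energy to obtain the one with zero-point energy; margin 0.7 kcal/mol (how far that range reaches from its median); it is the correction's spread that the margin measures: how accurate the reaction energy is at this level is another matter. The coarser rule, worked on this step, gives -27.6 kcal/mol where the calculation has -26.9 kcal/mol: 0.7 kcal/mol apart, inside the coarser rule's margin of 1.1 kcal/mol. Worked with the class's median, -32.1 kcal/mol plus 5.3 kcal/mol comes to -26.8 kcal/mol, 0.1 kcal/mol from the computed -26.9 kcal/mol, inside the class's margin of 0.7 kcal/mol; on this step the class's rule is the closer of the two.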